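Which bonds have to be made and which broken when these two molecules react: `c1ccc([CH:9]=[N+:4]=[N-:6])cc1.C1CC[C:2](=[S:3])CC1>>c1ccc([C@@H:9]2[N:4]=[N:6][C:2]3(CCCCC3)[S:3]2)cc1`?

As drawn, from left to right, this step is a 1,3-dipolar cycloaddition of a diazo compound to a thiocarbonyl group.

Start with the bonds, and take your time over the labels. Two bonds form: C9-S3 and N6-C2. The drawing shows no bond that breaks outright. C9-N4 drops to a single bond, and S3-C2 drops to a single bond.

Now look at who carries these atoms. The first molecule is phenyldiazomethane. Its carbon, C9, bears one hydrogen and a phenyl ring and has a double bond to N4. N4 carries the formal positive charge, and the terminal nitrogen, N6, carries the formal negative charge. The second molecule is cyclohexanethione. Its carbon, C2, is a member of a six-membered ring of carbons, with a methylene group on each side of it in that ring, and S3 stands on it as the thiocarbonyl sulfur.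

In the product, the atoms C9, N4, N6, C2 and S3 make up a new five-membered ring, in which S3 links C9 to C2 and N6 links N4 to C2. Neither nitrogen bears a formal charge there. C2 now belongs to both rings, as a spiro centre. C9 bears four different neighbours: hydrogen, the phenyl ring, N4 and S3. The drawing gives C9 one definite configuration.

Each barrier stands above the separated molecules; nothing was optimised in a solvent model: the gas-phase geometries are kept, and the energy in such a model is computed on them as they are; barriers are told in electronic energy, at B3LYP-D3(BJ)/def2-SVP.

For this step the calculation gives a barrier of 2.9 kcal/mol in a conductor-like polarizable continuum model of acetonitrile and of 3.2 kcal/mol in the SMD (solvation model based on density) continuum model of acetonitrile; the shift with the change of model is +0.3 kcal/mol.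

Among the steps counted for the class, 48 in all, the barrier shifts by a median of -0.6 kcal/mol, in eight of ten steps by -0.9 kcal/mol to -0.1 kcal/mol; this step, itself counted, lies above that span.

If a further step of this class is in question, the barrier in the SMD model of acetonitrile is estimated as the one in the conductor-like model of acetonitrile less 0.6 kcal/mol; that estimate has a margin of 0.5 kcal/mol (so far does the span reach from its median); no error of a continuum model is in that margin, only the spread of the shift; with 0.5 kcal/mol of margin on 0.6 kcal/mol, eight cases of ten share the sign of the shift, while its size runs from -0.9 kcal/mol to -0.1 kcal/mol.

This step's barrier by the rule is 2.9 kcal/mol less 0.6 kcal/mol, which is 2.3 kcal/mol, beside 3.2 kcal/mol computed in the SMD model of acetonitrile; the two lie 0.9 kcal/mol apart, outside the margin; had nothing been taken off, only 0.3 kcal/mol would lie between the two: this step is served better without the rule.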